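The question is how high the barrier of the step `CC[C:4](=O)[C@:5]1(C)[CH:8]=[CH:7][CH:3]=[CH:9]1>>CC[C:4](=O)[C@H:8]1[C:5](C)=[CH:9][CH:3]=[CH:7]1` is, and what that number depends on. In the reactant, C5 is the saturated carbon of a five-membered ring, and it carries a methyl group and a propanoyl group whose carbonyl carbon is C4. Next to C5 stand C8 and C9, two ring carbons with one hydrogen each; C8 is double-bonded to C7 and C9 to C3. The C4-C5 bond breaks and the C4-C8 bond forms. Around the ring, C5-C9 rises to a double bond, C7-C3 rises to a double bond, C8-C7 drops to a single bond and C3-C9 drops to a single bond. As drawn, from left to right, this step is a [1,5]-sigmatropic shift of an acyl group around a cyclopentadiene ring.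

The forecaster reasoned that the trigonal carbonyl carbon could deliver the half-bonds to C5 and C8 through a p-type orbital. The forecaster thought the carbonyl oxygen would stabilise the developing partial charges. The forecaster concluded that this migration should be easier than a simple alkyl shift. For the end of the step, the forecaster reasoned that a vinylic methyl group would give a more substituted alkene. It expected the product to lie below the reactant.

Energies need a convention: barriers are counted from the reactant at its lowest located minimum; unless something else is named they are given in electronic energy, in the gas phase, at ωB97M-V/def2-TZVP//B3LYP-D3(BJ)/def2-SVP. The calculation arrives at a 29.4 kcal/mol barrier in electronic energy above the reactant at its lowest located minimum at ωB97M-V/def2-TZVP//B3LYP-D3(BJ)/def2-SVP in the gas phase. The blind forecast of 23.0 kcal/mol for the barrier in electronic energy above the reactant at its lowest located minimum at ωB97M-V/def2-TZVP//B3LYP-D3(BJ)/def2-SVP in the gas phase came out 6.4 kcal/mol too low.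

A second starting point stands beside this one, with a 26.1 kcal/mol barrier in electronic energy above the minimum at the reactant end of the path at ωB97M-V/def2-TZVP//B3LYP-D3(BJ)/def2-SVP in the gas phase.

The level of theory is the next thing to vary: with the saddle point and the minima on both sides kept as optimised at B3LYP-D3(BJ)/def2-SVP, the barrier in electronic energy above the reactant at its lowest located minimum in the gas phase comes to 26.5 kcal/mol at B3LYP-D3(BJ)/def2-SVP, 26.8 kcal/mol at B3LYP-D3(BJ)/6-31G(d), 27.8 kcal/mol at M06-2X/def2-TZVP, 28.7 kcal/mol at ωB97X-D/def2-SVP and 29.4 kcal/mol at ωB97M-V/def2-TZVP. Set against the level of the geometries, the shifts read as follows in turn. Going from B3LYP-D3(BJ)/def2-SVP to B3LYP-D3(BJ)/6-31G(d)//B3LYP-D3(BJ)/def2-SVP, in electronic energy in the gas phase, moves the barrier, counted from the reactant at its lowest located minimum, by 0.3 kcal/mol, which counts as about the same. Then, going from B3LYP-D3(BJ)/def2-SVP to M06-2X/def2-TZVP//B3LYP-D3(BJ)/def2-SVP, in electronic energy in the gas phase, raises the barrier, counted from the reactant at its lowest located minimum, by 1.3 kcal/mol. Likewise, going from B3LYP-D3(BJ)/def2-SVP to ωB97X-D/def2-SVP//B3LYP-D3(BJ)/def2-SVP, in electronic energy in the gas phase, raises the barrier, counted from the reactant at its lowest located minimum, by 2.2 kcal/mol.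

Continuum solvent comes last. Going from the gas phase to a conductor-like polarizable continuum model of acetonitrile at B3LYP-D3(BJ)/def2-SVP, in electronic energy, lowers the barrier, counted from the reactant at its lowest located minimum, by 1.3 kcal/mol, and going from the gas phase to the SMD (solvation model based on density) continuum model of acetonitrile at B3LYP-D3(BJ)/def2-SVP, in electronic energy, lowers the barrier, counted from the reactant at its lowest located minimum, by 1.7 kcal/mol. For the second solvent, going from the gas phase to a conductor-like polarizable continuum model of toluene at B3LYP-D3(BJ)/def2-SVP, in electronic energy, moves the barrier, counted from the reactant at its lowest located minimum, by 0.7 kcal/mol, which counts as about the same, and going from the gas phase to the SMD (solvation model based on density) continuum model of toluene at B3LYP-D3(BJ)/def2-SVP, in electronic energy, moves the barrier, counted from the reactant at its lowest located minimum, by 0.7 kcal/mol, which counts as about the same.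

The step ends with a reaction energy of -2.7 kcal/mol in electronic energy between the minima at the two ends of the path at ωB97M-V/def2-TZVP//B3LYP-D3(BJ)/def2-SVP in the gas phase. The calculation also holds a reaction energy of -3.9 kcal/mol in electronic energy between the minima at the two ends of the path at B3LYP-D3(BJ)/def2-SVP in the gas phase. Beside these stands a reaction energy of -2.4 kcal/mol in electronic energy between the separate, relaxed molecules of the two sides at ωB97M-V/def2-TZVP//B3LYP-D3(BJ)/def2-SVP in the gas phase. The blind forecast of -4.0 kcal/mol for the reaction energy in electronic energy between the separate, relaxed molecules of the two sides at ωB97M-V/def2-TZVP//B3LYP-D3(BJ)/def2-SVP in the gas phase came out 1.6 kcal/mol too low, which counts as a hit.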